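Every bond stays in place in this step, and the fused core, the ether arm and the side phenyl ring are the same on both sides of it: `Cn1ncnc1COc1c(-c2ccccc2F)c2cn[n:5][c:1](-[c:6]3[c:7]([F:3])ccc(F)[c:8]3[F:2])[n:4]2[n:9]1`. Behind geometries and energies stands the neural network potential OrbMol v2. The core is a pyrazole ring fused to a triazine ring, and the rings share N4 and a carbon. N9 sits in the pyrazole ring, bonded to N4. The carbon bonded to N9 carries an oxygen, which leads through a methylene to a triazole ring with a methyl on nitrogen. The next carbon along carries a phenyl ring with a fluorine ortho to the link. These groups lie at the far end of the core from C1. The triazine ring also holds a further nitrogen, bonded to N5, and a carbon bearing hydrogen. C1 belongs to the triazine ring, between N4 and N5, and C1-C6 ties it to another phenyl ring, the part that moves. That ring has fluorines on C7, on C8 and on the carbon beside C8. The motion is a turn about the bond that joins two aromatic rings, by way of the flat form. Next to the axis, N5 is bare, N4 belongs to a fused ring, C8 bears a fluorine and C7 bears a fluorine.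

The drawing leaves several things open. How far does the ring on C1 stand out of the plane of the core at the start? What happens to the bond C1-C6 and the angle at C6 on the way through? Which atoms meet at the transition state, and how tight are those contacts? What does the passage cost, and do the start and the end differ in energy?

At the start the twist about C1-C6 is about 65°, at the saddle point 0°, at the end about 65°. The dihedral angle N4-C1-C6-C7 measures 180° in the transition state. C1-C6 goes from 1.48 Å through 1.51 Å in the transition structure to 1.48 Å. The angle C1-C6-C8 reads 128° in the transition state, against 121° at the start and 121° at the end. Going through the plane brings N4 past C8 and N5 past C7. On the edge where N4 faces C8, the closest contact at the transition state is N9···F2 at 2.46 Å. At the transition state, where N5 meets C7, N5···F3 is down to 2.46 Å. A second flat form, N4 beside C7, was left out.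

Now to the energies of this path. Counting starts at the starting minimum, with gas-phase electronic energy. The climb from the start to the saddle point costs a 16.9 kcal/mol barrier. The barrier comes from one starting conformer. The end minus the start is 0.2 kcal/mol, too little to call one the lower. The potential imitates ωB97M-V in def2-TZVPD.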